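Let us put the two starting materials on the board: `C[CH:13]([C:5](=O)O)[NH:10][NH2:7]` and `C=[C:2](C)[N:9](OC)[CH2:12][NH2:11]`.

The first reaction starts from a propanoic acid that carries a hydrazine group on the carbon next to the acid. We read it from the centre. C13 is a carbon with four different neighbours: a methyl group, a hydrogen, the carboxyl carbon C5 and the nitrogen N10. C5 carries a carbonyl oxygen and a hydroxyl group. N10 has one hydrogen and is bonded on to the terminal nitrogen N7, which has two hydrogens. One of these we label H7. We count the bonds to hydrogen while we are here: three in the methyl group, one on C13, one on N10, two on N7 and one in the hydroxyl group, eight altogether.

The second reaction starts from an amine whose nitrogen N9 has three different substituents and no hydrogen of its own. One substituent is a methoxy group, bonded through its oxygen. One is an isopropenyl group, bonded through C2, the alkene carbon that also carries a methyl group and the double bond to a terminal methylene. The third is the methylene C12, and C12 carries the primary amino group N11. We count again: two bonds to hydrogen on the terminal methylene, three in the methyl group on C2, two on C12, two on N11 and three in the methoxy group, twelve altogether.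

Now we draw what happens. The whole of the first reaction is `C[CH:13]([C:5](=O)O)[NH:10][NH2:7]>>[H]/[N:7]=[NH+:10]/[CH-:13]C.O=[CH:5]O`. Two bonds break and one forms. C13-C5 breaks, which frees the carboxyl group from the chain. N7-H7 breaks and C5-H7 forms: the hydrogen leaves the terminal nitrogen and arrives on the carboxyl carbon. What departs is `O=[CH:5]O`, formic acid, whose bond from carbon to hydrogen is new. What stays is `[H]/[N:7]=[NH+:10]/[CH-:13]C`, three atoms of the old backbone plus the methyl group. In it N7 keeps one hydrogen and is drawn with a double bond to N10, N10 bears a formal positive charge, and C13 bears a formal negative charge.

The whole of the second reaction is `C=[C:2](C)[N:9](OC)[CH2:12][NH2:11]>>C=[C:2](C)[NH2:11].CO[N:9]=[CH2:12]`. Again two bonds break and one forms. N9-C2 breaks and C12-N11 breaks, C2-N11 forms, and C12-N9 rises to a double bond. The amino group changes partners: it lets go of the methylene and takes hold of the alkene carbon, while the alkene carbon lets go of the central nitrogen. At the transition state the reacting atoms C2, N9, C12 and N11 form a ring of four atoms. The products are `C=[C:2](C)[NH2:11]`, an enamine in which the isopropenyl group now stands on a primary amino group, and `CO[N:9]=[CH2:12]`, the methyl ether of formaldehyde oxime, with a new double bond between carbon and nitrogen. The alkene double bond, the two methyl groups and the nitrogen-oxygen bond are drawn alike on both sides of the arrow, and every hydrogen stays on the atom where it started.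

We step back and set the two drawings side by side. In each, something travels from one atom to another within a single molecule while the skeleton between the two atoms is cut, and two fragments come out. In each, nitrogen stands in the middle of the events. The differences are many. What travels in the first reaction is a bare hydrogen; what travels in the second reaction is an amino group that takes its two hydrogens along. The first reaction cuts a carbon-carbon bond, the second reaction cuts two carbon-nitrogen bonds. One fragment of the first reaction is drawn with formal charges, and both fragments of the second reaction are drawn free of them. One molecule has a carboxylic acid and a nitrogen-nitrogen bond, the other an alkene and a nitrogen-oxygen bond. Read off the drawings, in the first reaction a hydrogen is among the atoms whose bonds form or break, in the second reaction none is; both start from one molecule and end as more than one.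

Each barrier is counted from the minimum at the reactant end of the path; all stand at ωB97M-V/def2-TZVP on geometries from B3LYP-D3(BJ)/def2-SVP in the gas phase. Zero-point and thermal terms come from a frequency calculation at B3LYP-D3(BJ)/def2-SVP, at 298.15 K. The first reaction's barrier in kcal/mol: electronic energy 62.7; with zero-point energy 57.9; enthalpy 58.0; free energy (harmonic, 1 atm) 58.0; free energy (low modes after Grimme, 1 M) 57.8. For the second reaction, in kcal/mol: 66.9 in electronic energy, 64.4 with zero-point energy, 64.3 as an enthalpy, 64.5 as a free energy (harmonic, 1 atm), 64.6 as a free energy (low modes after Grimme, 1 M). A move of the standard state from 1 atm to 1 M changes neither free-energy barrier: one species goes in and one saddle point comes out in each reaction. The low modes' treatment after Grimme moves the first reaction's barrier by about -0.3 and the second's by about +0.1 kcal/mol in the last step, apart from the standard state.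

In the calculation, zero-point energy shifts the first reaction's barrier by -4.8 and the second reaction's by -2.5 kcal/mol; 2.3 kcal/mol lies between the two steps, and the lower one is the first reaction's. Eight bonds to hydrogen stand in the drawing of the hydrazino acid and twelve in the methoxy amine's, and above 2,500 cm-1 the first reaction has eight modes in the reactant and seven at the saddle point, the second twelve and twelve; in both the first count equals the number of bonds to hydrogen atoms; the first reaction has one such mode fewer at its saddle point and one bond to hydrogen that breaks, N7-H7; the second reaction has none fewer and none that breaks. N7-H7 breaks on the way to formic acid, and the modes above 2,500 cm-1 move the first reaction's barrier by -5.0 and the second's by -0.2 kcal/mol: the first reaction's part is the lower by 4.8 kcal/mol; all other modes together move the first's by +0.2 and the second's by -2.3 kcal/mol. For our pair, one travelling hydrogen and one travelling amino group, the zero-point step is the lower where a hydrogen is among the atoms whose bonds form or break, as in 78 of 100 pairs of this kind. The modes above 2,500 cm-1 are the stretches of the bonds to hydrogen; in the first reaction the hydrogen whose bond breaks has no such stretch at the saddle point, and that stretch's zero-point energy comes off the barrier. Now to the hydrazino acid and its hydrogen on the move: among the 268 reactions from one molecule, where a hydrogen goes from nitrogen to carbon, the zero-point step has a median of -3.8 and its first and last tenth at -5.5 and -2.9 kcal/mol: the first reaction's, -4.8 kcal/mol, lies between these two tenths. With the aminomethyl compound and its ring of four atoms, the second reaction's zero-point step, -2.5 kcal/mol, lies between the first and the last tenth of the 2,894 reactions from one molecule with no hydrogen among the atoms whose bonds form or break, whose changing bonds close a ring of four: median -1.9, first and last tenth -3.3 and -0.8 kcal/mol. Setting the acid that splits off formic acid beside the methoxy amine that splits off the oxime ether, the second reaction's barrier is the higher in both: by 4.2 kcal/mol in electronic energy and by 6.8 kcal/mol in free energy (low modes after Grimme, 1 M), a gap wider by 2.6 kcal/mol.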